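In `Clc1ccc([C@@:1]23[CH:11]=[CH:2][C@@H:3]([CH:7]=[CH:6]2)[CH2:4][CH2:8]3)cc1>>Clc1ccc(-[c:1]2[cH:11][cH:2][cH:3][cH:7][cH:6]2)cc1.[CH2:4]=[CH2:8]`, two bonds have to break, C1-C8 and C3-C4, and no new bond between separate atoms has to be made. C1 and C3 are the bridgeheads of the bicycle: C1 carries C8, C11 and C6, and C3 carries C4, C2 and C7. The bridge C4-C8 leaves, and C4-C8 rises to a double bond. In the ring that stays behind, C1-C11, C1-C6, C2-C3 and C3-C7 gain double-bond character, while the drawn double bonds C11-C2 and C7-C6 end as ring bonds of the arene. The chlorophenyl group stands on C1 and has no bond on the list of changes.

The step drawn here, read from left to right, is a retro-Diels-Alder loss of an alkene from a bicyclooctadiene to an arene.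

Where was the structure of the saddle point found? The saddle point and the minima on both sides were optimised at B3LYP-D3(BJ)/def2-SVP, and each other level named below is a single point on those geometries. A careful reader then has three questions. What does a change of level do to the barrier? What barrier does each level give? What reaction energy does each level give for the separate molecules? What follows is electronic energy at B3LYP-D3(BJ)/def2-SVP in the gas phase wherever nothing else is named, with each barrier counted from the reactant at its lowest located minimum.

The shifts come first. Keep the name of the functional and change the basis set, to B3LYP-D3(BJ)/def2-TZVP: what is the shift? As computed, in electronic energy in the gas phase, the change from B3LYP-D3(BJ)/def2-SVP to B3LYP-D3(BJ)/def2-TZVP//B3LYP-D3(BJ)/def2-SVP lowers the barrier, counted from the reactant at its lowest located minimum, by 2.4 kcal/mol. Now keep that basis set and change the functional: what is the shift at M06-2X/def2-TZVP? The calculation finds that in electronic energy in the gas phase, the change from B3LYP-D3(BJ)/def2-SVP to M06-2X/def2-TZVP//B3LYP-D3(BJ)/def2-SVP raises the barrier, counted from the reactant at its lowest located minimum, by 4.2 kcal/mol. And with a third functional on that basis set, PBE0-D3(BJ)/def2-TZVP? On the same geometries, in electronic energy in the gas phase, the change from B3LYP-D3(BJ)/def2-SVP to PBE0-D3(BJ)/def2-TZVP//B3LYP-D3(BJ)/def2-SVP raises the barrier, counted from the reactant at its lowest located minimum, by 4.0 kcal/mol.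

A shift gives a difference, and the sceptic still wants the barriers themselves, in the same order of levels. In the calculation, with the saddle point and the minima on both sides kept as optimised at B3LYP-D3(BJ)/def2-SVP, the barrier in electronic energy above the reactant at its lowest located minimum in the gas phase comes to 26.4 kcal/mol at B3LYP-D3(BJ)/def2-SVP, 24.0 kcal/mol at B3LYP-D3(BJ)/def2-TZVP, 30.6 kcal/mol at M06-2X/def2-TZVP and 30.4 kcal/mol at PBE0-D3(BJ)/def2-TZVP.

The other end of the step remains: how do `Clc1ccc([C@]23C=C[C@H](C=C2)CC3)cc1` on one side and `Clc1ccc(-c2ccccc2)cc1` with `C=C` on the other stand in energy at each level? The geometry's own level comes with a reaction energy in electronic energy between the separate, relaxed molecules of the two sides at B3LYP-D3(BJ)/def2-SVP in the gas phase that comes to -7.3 kcal/mol. The next level in the order comes with a reaction energy in electronic energy between the separate, relaxed molecules of the two sides at B3LYP-D3(BJ)/def2-TZVP//B3LYP-D3(BJ)/def2-SVP in the gas phase that comes to -13.1 kcal/mol. The level after it has a reaction energy in electronic energy between the separate, relaxed molecules of the two sides at M06-2X/def2-TZVP//B3LYP-D3(BJ)/def2-SVP in the gas phase that comes to -5.4 kcal/mol. The final level in the order has a reaction energy in electronic energy between the separate, relaxed molecules of the two sides at PBE0-D3(BJ)/def2-TZVP//B3LYP-D3(BJ)/def2-SVP in the gas phase that comes to -1.4 kcal/mol.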